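What could the forecaster see? Only the drawn structures, the four bonds that change, the level and the medium; no number from the calculation. The step is `[H]/N=[CH:9]\[CH2:4][N:6](O)/[CH:8]=N/[H]>>[H]/N=[CH:9]\[N:6](O)[CH2:4]/[CH:8]=N/[H]`. In the reactant, C4 is bonded to C9 and to N6, and N6 carries a hydroxyl group and C8. In the product, N6 is bonded to C9, and C4 is bonded to C8. Between the two pictures C4-C8 forms, N6-C9 forms, C4-C9 breaks and N6-C8 breaks, and the four reacting atoms make a ring of four at the transition state.

What kind of transition state was expected? The forecaster reasoned that the two imine-bearing carbons exchange places on the bond between C4 and N6. It reasoned that the two groups are alike, and so mistook reactant and product for the same compound; as drawn they are stereoisomers, since the imine at C9 is Z and the one at C8 is E. The forecaster concluded that a step without an energy change should have a central transition state, with all four bonds expected to be partial at once.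

What height was expected? The forecaster pictured both migrating carbons bridging C4 and N6, and it thought that partly breaking two bonds while partly forming two others would be costly. The forecaster thought that the carbon-nitrogen double bonds of the migrating groups could take up some electron density. It reasoned that the lone pair on N6 could give some relief as well. The barrier was expected to be high, though under that of a purely alkyl shift of this kind.

What lengths were expected? The forecaster argued that the partial bond C4-C8 should be longer than the partial bond N6-C8, since it thought carbon-nitrogen bonds intrinsically shorter. It reasoned that the lone pair would keep N6 close to the bridging carbon.

What does the geometry of the saddle point look like? The calculation gives 2.39 Å for C4-C8 and 1.52 Å for N6-C9 and 2.40 Å for C4-C9 and 1.47 Å for N6-C8 at the transition state.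

How strong are these contacts? For what follows, the bond orders are of Wiberg's kind, in the IAO basis and the charges are IAO charges, at B3LYP-D3(BJ)/def2-SVP on the data set's geometries. On the two forming bonds: the bond order of C4-C8 at the transition state, 0.16, is smaller than that of N6-C9, 0.84. On the two breaking bonds: the bond order of C4-C9 at the transition state, 0.13, is smaller than that of N6-C8, 0.91. The calculation also gives C4 with a charge of -0.57 e at the transition state and N6 with a charge of 0.21 e.

How far has each bond changed? For the forming pair, C4-C8 has made 15% of its change in bond order, and N6-C9 has made 74% of its change in bond order. For the breaking pair, C4-C9 has made 87% of its change in bond order, and N6-C8 has made 23% of its change in bond order. Over the set, the four forming and breaking bonds have made 50% of their change in bond order on average.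

How high is the saddle point? For the energies, the level is B3LYP-D3/TZVP in the gas phase and the energies are given in electronic energy, unless something else is named; a barrier is counted from the reactant as the data set optimised it on its own. The energies are the RGD1 data set's own, at B3LYP-D3/TZVP; the set assigned the saddle point to this reaction with a trained classifier and reports no path followed from it at a DFT level; bond orders and charges are ours, at B3LYP-D3(BJ)/def2-SVP on the data set's geometries. The calculation gives a barrier of 78.7 kcal/mol in electronic energy at B3LYP-D3/TZVP in the gas phase (above the reactant as the data set optimised it on its own). Between the two sides it gives a reaction energy of 0.0 kcal/mol in electronic energy at B3LYP-D3/TZVP in the gas phase (between the molecules of the two sides, each as the data set optimised it on its own). For the back reaction it gives a 78.7 kcal/mol reverse barrier in electronic energy at B3LYP-D3/TZVP in the gas phase (above the product as the data set optimised it on its own).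

What became of the forecast, item by item? On the position of the transition state: the blind forecast that the transition state would be central holds: the transition state is central. On the height: the blind forecast of 46.0 kcal/mol for the barrier in electronic energy at B3LYP-D3/TZVP in the gas phase (above the reactant as the data set optimised it on its own) lies 32.7 kcal/mol under the calculated value. On the forming carbon-carbon bond: the blind forecast of 2.10 Å for C4-C8 at the transition state is 0.29 Å shorter than the calculated value. On the breaking carbon-nitrogen bond: the forecast of 1.95 Å for N6-C8 is 0.48 Å longer than the calculated value.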